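Let us begin with the bonds, and here is the reaction: `CCOC(=O)[C:1]1=[CH:2]CCC[C@@H:4]1[N:7]=[N+:9]=[N-:8]>>CCOC(=O)[C:1]1=[CH:4]CCC[C@H:2]1[N:8]=[N+:9]=[N-:7]`. N8-C2 has to form, and N7-C4 has to break. Now follow the atoms round. The reactant has a six-membered carbon ring with one double bond, an ester group and an azide group. The ester group stands on C1, the azide group is attached to C4 through N7, and the ring double bond runs from C1 to C2. N8 is the end nitrogen of the azide group, joined to N7 through N9. What else has to change? C1-C2 drops to a single bond, and C4-C1 rises to a double bond. In the product the azide group is attached to C2 through N8, and the ring double bond runs from C1 to C4.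

As drawn, from left to right, this step is a [3,3]-sigmatropic shift of an allylic azide (Winstein rearrangement). The two sides of this step are mirror images of one molecule, which a drawing without stereo marks does not show: the step is degenerate.

How high is the saddle point between these two structures? And when somebody says "the barrier", which number do you quote? You need a convention for that. Energies are given in electronic energy at ωB97M-V/def2-TZVP//B3LYP-D3(BJ)/def2-SVP in the gas phase, unless something else is named, and a barrier is counted from the reactant at its lowest located minimum. On that footing, the calculation gives a barrier of 27.6 kcal/mol in electronic energy above the reactant at its lowest located minimum at ωB97M-V/def2-TZVP//B3LYP-D3(BJ)/def2-SVP in the gas phase.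

Now go through the other kinds of energy, one term at a time. Zero-point energy is the vibrational energy that a molecule keeps in its lowest vibrational state. Include it and you arrive at a barrier of 26.3 kcal/mol in electronic energy with zero-point energy above the reactant at its lowest located minimum at ωB97M-V/def2-TZVP//B3LYP-D3(BJ)/def2-SVP in the gas phase. What happens at the level of the geometries? Going from electronic energy to electronic energy with zero-point energy at B3LYP-D3(BJ)/def2-SVP in the gas phase lowers the barrier, counted from the reactant at its lowest located minimum, by 1.3 kcal/mol. And enthalpy? Here you find a barrier of 26.0 kcal/mol in enthalpy above the reactant at its lowest located minimum at ωB97M-V/def2-TZVP//B3LYP-D3(BJ)/def2-SVP in the gas phase. Go on to free energy and you reach a barrier of 26.9 kcal/mol in free energy (harmonic, 1 atm) above the reactant at its lowest located minimum at ωB97M-V/def2-TZVP//B3LYP-D3(BJ)/def2-SVP in the gas phase. How does that look at the level of the geometries? Going from electronic energy to free energy (harmonic, 1 atm) at B3LYP-D3(BJ)/def2-SVP in the gas phase moves the barrier, counted from the reactant at its lowest located minimum, by 0.7 kcal/mol, which counts as about the same. Now swap the treatment of the low modes, and you have a barrier of 26.7 kcal/mol in free energy (low modes after Grimme, 1 atm) above the reactant at its lowest located minimum at ωB97M-V/def2-TZVP//B3LYP-D3(BJ)/def2-SVP in the gas phase. What of the standard state? Change it in the harmonic treatment and you get a barrier of 26.9 kcal/mol in free energy (harmonic, 1 M) above the reactant at its lowest located minimum at ωB97M-V/def2-TZVP//B3LYP-D3(BJ)/def2-SVP in the gas phase. Change it in the treatment of the low modes and you get a barrier of 26.7 kcal/mol in free energy (low modes after Grimme, 1 M) above the reactant at its lowest located minimum at ωB97M-V/def2-TZVP//B3LYP-D3(BJ)/def2-SVP in the gas phase.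

Next, return to electronic energy, keep the geometries and change the method. Keeping the structures of the saddle point and of the minima on both sides as B3LYP-D3(BJ)/def2-SVP gave them, the barrier in electronic energy above the reactant at its lowest located minimum in the gas phase is 26.0 kcal/mol at B3LYP-D3(BJ)/def2-SVP, 23.2 kcal/mol at B3LYP-D3(BJ)/6-31G(d), 26.2 kcal/mol at PBE0-D3(BJ)/def2-TZVP, 29.5 kcal/mol at ωB97X-D/def2-TZVP and 27.6 kcal/mol at ωB97M-V/def2-TZVP. Now take each change on its own, starting from the level of the geometries. Going from B3LYP-D3(BJ)/def2-SVP to B3LYP-D3(BJ)/6-31G(d)//B3LYP-D3(BJ)/def2-SVP, in electronic energy in the gas phase, lowers the barrier, counted from the reactant at its lowest located minimum, by 2.8 kcal/mol. Then going from B3LYP-D3(BJ)/def2-SVP to PBE0-D3(BJ)/def2-TZVP//B3LYP-D3(BJ)/def2-SVP, in electronic energy in the gas phase, moves the barrier, counted from the reactant at its lowest located minimum, by 0.2 kcal/mol, which counts as about the same. And going from B3LYP-D3(BJ)/def2-SVP to ωB97X-D/def2-TZVP//B3LYP-D3(BJ)/def2-SVP, in electronic energy in the gas phase, raises the barrier, counted from the reactant at its lowest located minimum, by 3.5 kcal/mol.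

Last, what do you find when a continuum surrounds the molecule? Take one solvent with two models. Going from the gas phase to a conductor-like polarizable continuum model of acetonitrile at B3LYP-D3(BJ)/def2-SVP, in electronic energy, lowers the barrier, counted from the reactant at its lowest located minimum, by 2.2 kcal/mol. Then going from the gas phase to the SMD (solvation model based on density) continuum model of acetonitrile at B3LYP-D3(BJ)/def2-SVP, in electronic energy, lowers the barrier, counted from the reactant at its lowest located minimum, by 2.5 kcal/mol. Now change the solvent. Going from the gas phase to a conductor-like polarizable continuum model of toluene at B3LYP-D3(BJ)/def2-SVP, in electronic energy, lowers the barrier, counted from the reactant at its lowest located minimum, by 1.2 kcal/mol. Then going from the gas phase to the SMD (solvation model based on density) continuum model of toluene at B3LYP-D3(BJ)/def2-SVP, in electronic energy, lowers the barrier, counted from the reactant at its lowest located minimum, by 1.2 kcal/mol.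

Where does the step lead? The path ends with a reaction energy of 0.1 kcal/mol in electronic energy between the minima at the two ends of the path at B3LYP-D3(BJ)/def2-SVP in the gas phase. The path also shows a reaction energy of 0.2 kcal/mol in electronic energy between the minima at the two ends of the path at ωB97M-V/def2-TZVP//B3LYP-D3(BJ)/def2-SVP in the gas phase.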